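`[Pd:3]([C@H:2]([CH2:4]c1c2c([nH]c(Cc3[nH:6]c4ccc(/C(=N/[H])N)cc4n3)n2)cc(c1)Cl)C(=[O:8])OC)(<-[C:1]1N(c2c(cc(cc2C)C)C)C=CN1c1c(cc(C)cc1C)C)[Br:5]`

A: Next to Pd3 sit the carbene carbon C1, the bromide Br5 and the alkyl carbon C2, which carries a methyl ester and is bonded to C4 on a chlorinated fused aryl ring.

B: The step runs `[Pd:3]([C@H:2]([CH2:4]c1c2c([nH]c(Cc3[nH:6]c4ccc(/C(=N/[H])N)cc4n3)n2)cc(c1)Cl)C(=[O:8])OC)(<-[C:1]1N(c2c(cc(cc2C)C)C)C=CN1c1c(cc(C)cc1C)C)[Br:5]>>[PdH:3]<-1(<-[C:1]2N(c3c(C)cc(cc3C)C)C=CN2c2c(C)cc(cc2C)C)(<-[CH:2](=[CH:4]1c1cc(Cl)cc2[nH]c(Cc3[nH:6]c4ccc(/C(=N/[H])N)cc4n3)nc12)C(=[O:8])OC)[Br:5]`. What happens here is a beta-hydride elimination at palladium.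

A: Which bonds are in play?

B: By the drawing, Pd3-H4 forms, and C4-H4 breaks; C4 joins Pd3 as part of the bound alkene. In the starting complex Pd3 bears a dimesityl imidazolylidene carbene and bromide.

A: What holds H4 at the start?

B: At the start H4 and C4 are held by Pd3 in an agostic contact, which the drawing leaves out.

A: Where do the numbers come from?

B: Both geometries and energies come from a neural network potential named OrbMol v2.

A: How are the groups arranged around Pd3 and the alkene?

B: At the start C2 stands across Pd3 from C1, at the end the former H4 from Br5, and no rearranged form was computed. At the end the two groups on the bound alkene stand on one side of the double bond.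

A: The forecaster, given the drawing, the type of step and a note on the start and no number, reasoned that the start was already a held, side-on state, that no ligand needed to leave, and that only a short slide of H4 from C4 to Pd3 remained, which pointed to a small barrier. It judged that the strongly donating carbene at C1, lying opposite C2, weakened the Pd3-C2 bond and helped C2 become an alkene end. It took the bromide across from the incoming H4 as a good partner for a hydride, and it saw the metal as electrophilic enough to keep the contact yet rich enough to accept H4 and give back to the alkene. It reckoned that conjugation of the new alkene with the ester and the fused aryl ring offset part of the cost of breaking C4-H4, while crowding and the mesityl groups weakened the alkene's hold, which put the end slightly uphill. It pictured a fairly late saddle point, with Pd3-H4 almost a full bond and C4-H4 well stretched but still in contact.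

B: C4-H4 is 1.20 Å before the step and 1.66 Å at the saddle. On C4-H4 at the transition state the forecaster offered 1.48 Å, which is 0.18 Å too short. Pd3-H4 is 1.54 Å at the saddle point and 1.52 Å after the step. For Pd3-H4 at the saddle the guess was 1.60 Å, 0.06 Å too long.

A: What do the other contacts around the metal do?

B: Before the step Pd3-C4 is 2.31 Å, at the transition state 2.23 Å. Pd3-C2 passes from 2.00 Å before the step to 2.16 Å in the transition structure and to 2.28 Å after the step. C2-C4 is 1.50 Å before the step, 1.41 Å in the transition structure and 1.37 Å after the step. Pd3-C1 measures 2.04 Å at the saddle point, against 2.10 Å before the step and 2.00 Å after the step. At the saddle point Pd3-Br5 stands at 2.50 Å; it is 2.44 Å before the step and 2.53 Å after the step. At the transition state the angle C1-Pd3-H4 is 82°, after the step 75°.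

A: What about the ring hydrogen H6 and the carbonyl oxygen O8?

B: H6···O8 passes from 2.0 Å through 3.6 Å at the saddle to 3.1 Å.

A: And the energies?

B: OrbMol v2 was fitted to ωB97M-V/def2-TZVPD, and a small network taught at this level on like steps corrected the electronic energies. The electronic energies hold no zero-point energy, while a hydrogen moves in this step. Values are gas-phase electronic energy, measured from the starting minimum. The step takes a climb of 3.5 kcal/mol to the saddle point. A single starting conformer lies behind the barrier. The guess for the barrier, 5.0 kcal/mol, turned out 1.5 kcal/mol too high. Counted from the start, the final form is 1.6 kcal/mol higher. For end minus start the forecast stood at 3.0 kcal/mol, 1.4 kcal/mol too high. In one direction, forward or back, the barrier is near the error of the method. Only this step of the cycle was calculated.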